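`[CH:8]#[N+:9][CH2-:7].C[C:3]#[C:2]c1ccc(F)cc1`

Start with the partners as drawn. In the ylide, C8 carries one hydrogen and sits on a triple bond to N9, which bears the formal positive charge. C7 is a methylene end, joined to N9 and bearing the formal negative charge. In the alkyne, C3 carries a methyl group and C2 carries a fluorophenyl ring, with the fluorine opposite the point of attachment. The two ends of the alkyne differ, and the drawing tells you which end meets which.

Here is the step: `[CH:8]#[N+:9][CH2-:7].C[C:3]#[C:2]c1ccc(F)cc1>>C[C:3]1=[C:2](c2ccc(F)cc2)[CH2:7][N:9]=[CH:8]1`.

As drawn, from left to right, this step is a 1,3-dipolar cycloaddition of a nitrile ylide to an alkyne.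

Which bonds form? Read the labels: C8-C3 is a new bond, and C7-C2 is a new bond. So the hydrogen-bearing end of the ylide meets the methyl-bearing carbon, and the methylene end meets the ring-bearing carbon. C3-C2 and C8-N9 are each drawn triple on the left and double on the right. The product is a five-membered ring holding one nitrogen.

How high is the barrier to this step? And what happens to that number when you change the kind of energy you count? Let us fix our ground: barriers are counted from the separated molecules; unless something else is named they are given in electronic energy, in the gas phase, at ωB97M-V/def2-TZVP//B3LYP-D3(BJ)/def2-SVP.

On that footing, the calculation gives an 11.0 kcal/mol barrier in electronic energy above the separated molecules at ωB97M-V/def2-TZVP//B3LYP-D3(BJ)/def2-SVP in the gas phase. Take this as your starting point and go through the kinds of energy one at a time.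

Zero-point energy is the vibrational energy that a molecule keeps even in its lowest vibrational state. What do you get once it is included? You arrive at a 12.1 kcal/mol barrier in electronic energy with zero-point energy above the separated molecules at ωB97M-V/def2-TZVP//B3LYP-D3(BJ)/def2-SVP in the gas phase. Seen as a shift, going from electronic energy to electronic energy with zero-point energy at B3LYP-D3(BJ)/def2-SVP in the gas phase raises the barrier, counted from the separated molecules, by 1.1 kcal/mol.

What about enthalpy? Here the saddle point stands at an 11.6 kcal/mol barrier in enthalpy above the separated molecules at ωB97M-V/def2-TZVP//B3LYP-D3(BJ)/def2-SVP in the gas phase. As a shift, going from electronic energy to enthalpy at B3LYP-D3(BJ)/def2-SVP in the gas phase moves the barrier, counted from the separated molecules, by 0.6 kcal/mol, which counts as about the same.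

Now free energy, the next kind on our way. For this step you read a 24.4 kcal/mol barrier in free energy (harmonic, 1 atm) above the separated molecules at ωB97M-V/def2-TZVP//B3LYP-D3(BJ)/def2-SVP in the gas phase. As a shift, going from electronic energy to free energy (harmonic, 1 atm) at B3LYP-D3(BJ)/def2-SVP in the gas phase raises the barrier, counted from the separated molecules, by 13.4 kcal/mol.

Does the treatment of the low modes matter? Treat them the other way and you read a 24.5 kcal/mol barrier in free energy (low modes after Grimme, 1 atm) above the separated molecules at ωB97M-V/def2-TZVP//B3LYP-D3(BJ)/def2-SVP in the gas phase.

One choice remains, the standard state. Switch it, keeping the harmonic treatment, and you have a 22.6 kcal/mol barrier in free energy (harmonic, 1 M) above the separated molecules at ωB97M-V/def2-TZVP//B3LYP-D3(BJ)/def2-SVP in the gas phase. With the low modes treated the other way, the calculation has a 22.6 kcal/mol barrier in free energy (low modes after Grimme, 1 M) above the separated molecules at ωB97M-V/def2-TZVP//B3LYP-D3(BJ)/def2-SVP in the gas phase.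

So you now hold several numbers for one saddle point. Where does the step lead?

The path ends with a -84.7 kcal/mol reaction energy in electronic energy between the minima at the two ends of the path at B3LYP-D3(BJ)/def2-SVP in the gas phase.

The step has a -89.3 kcal/mol reaction energy in electronic energy between the minima at the two ends of the path at ωB97M-V/def2-TZVP//B3LYP-D3(BJ)/def2-SVP in the gas phase.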